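`NC(=O)[C@@H]1[NH:1][CH2:7]1`

In this reaction one bond forms, N1-H7, and one bond breaks, C7-H7. Which other reactions change the same two bonds, and what do their barriers tell before this case is treated itself? The reactant `NC(=O)[C@H]1CN1`, with labels `NC(=O)[C@@H]1[NH:1][CH2:7]1`, is a ring of three atoms, two carbons and one nitrogen. One ring carbon carries a primary amide group; the other ring carbon is C7, a methylene position that holds H7. The ring nitrogen N1 is bonded directly to C7 and bears one hydrogen of its own. In the product `NC(=O)[C@H]1[CH-][NH2+]1`, with labels `NC(=O)[C@@H]1[NH2+:1][CH-:7]1`, the former H7 stands on N1. As drawn, N1 then carries two hydrogens and a positive formal charge, and C7 keeps one hydrogen and carries a negative formal charge. The ring and the amide group are drawn unchanged. The hydrogen moves between two atoms that are themselves bonded, so the reacting atoms N1, H7 and C7 form a ring of three atoms at the transition state.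

What do the members share?
What makes these reactions one class: N1-H7 forms, and C7-H7 breaks; one reactant molecule; the data set of Grambow, Pattanaik and Green, computed anew at B3LYP-D3(BJ)/def2-SVP. Nothing else is shared by rule.
The numbers of the class are counted over 52 of the reactions of this class from the data set of Grambow, Pattanaik and Green that we have computed anew, drawn by lot, each with a path of our own that joins its two ends.

An energy needs its convention: unless something else is named, an energy here is an electronic energy at ωB97M-V/def2-TZVP on geometries from B3LYP-D3(BJ)/def2-SVP in the gas phase, and a barrier is counted from the minimum at the reactant end of the path. How high do the barriers of the class lie? The count over these reactions yields a median barrier of the class of 75.6 kcal/mol in electronic energy above the minimum at the reactant end of the path. This median is the anchor; it is a number of the class and is not this reaction's barrier. Beside it stands a median reaction energy of the class of 49.7 kcal/mol in electronic energy.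

What does the card say for the present case? As for the barrier, the class card's estimate of 75.7 kcal/mol for the barrier in electronic energy above the minimum at the reactant end of the path at ωB97M-V/def2-TZVP//B3LYP-D3(BJ)/def2-SVP in the gas phase, made without this reaction, came out 5.5 kcal/mol too high. How reliable is such an estimate over the class? The test of the card on its own members yields a mean absolute error of 7.1 kcal/mol for the card's own estimate of the barrier in electronic energy (the median of the other members), each member left out in turn.

Now the reaction itself. For the transfer of H7 the calculation finds a barrier of 70.2 kcal/mol in electronic energy above the minimum at the reactant end of the path at ωB97M-V/def2-TZVP//B3LYP-D3(BJ)/def2-SVP in the gas phase. The product with its two formal charges is reached with a reaction energy of 49.3 kcal/mol in electronic energy between the minima at the two ends of the path at ωB97M-V/def2-TZVP//B3LYP-D3(BJ)/def2-SVP in the gas phase. Where on the path does the saddle point stand? According to the computed path, this is a late transition state.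

The lengths remain. How long are the two changing bonds at the saddle points of the class? For the forming bond the card has a median N1-H7 length of 1.18 Å at the transition states of the class and a 10th-percentile N1-H7 length of 1.14 Å. For the breaking bond the spread is marked by a 10th-percentile C7-H7 length of 1.35 Å and a 90th-percentile C7-H7 length of 1.60 Å. What follows from these for the present reaction? For the forming bond, the class card's estimate of 1.19 Å for N1-H7 at the transition state, made without this reaction, came out 0.03 Å too long. For the breaking bond, the class card's estimate of 1.39 Å for C7-H7 at the transition state, made without this reaction, came out 0.03 Å too short. The optimised saddle point of this reaction has lengths of 1.16 Å for N1-H7 and 1.42 Å for C7-H7 at the transition state.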